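I have one pair of starting structures and four ways to join them. The three-atom partner is `C=C/[CH:9]=[N+:3](/C)[CH2-:4]`. The alkene is `C/[CH:7]=[CH:6]\CC#N`. In the first, C9 carries the vinyl group, N3 carries a methyl group and a formal positive charge, and C4 is a methylene end with a formal negative charge. In the second, C7 carries a methyl group and C6 carries the cyanomethyl group.

I write out one path as drawn: `C=C/[CH:9]=[N+:3](/C)[CH2-:4].C/[CH:7]=[CH:6]\CC#N>>C=C[C@@H:9]1[N:3](C)[CH2:4][C@@H:7](C)[C@H:6]1CC#N`. Two bonds form, and I see a ring of five atoms in the product: N3, C4, C9, C6 and C7. C9-N3 drops to a single bond. C6-C7 drops to a single bond. The vinyl group stays as it is.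

Now the fork. On paths 3 and 4, C9-C6 and C4-C7 form. On paths 1 and 2, C9-C7 and C4-C6 form. That is one split. The second split is in the name: paths 3 and 1 go endo, paths 4 and 2 go exo. Four products result: path 3 ends at `C=C[C@H]1[C@H](CC#N)[C@H](C)CN1C`, path 1 at `C=C[C@H]1[C@H](C)[C@H](CC#N)CN1C`, path 4 at `C=C[C@@H]1[C@H](CC#N)[C@H](C)CN1C` and path 2 at `C=C[C@@H]1[C@H](C)[C@H](CC#N)CN1C`.

Two questions are open. Which pair of new bonds goes with which barrier? What do endo and exo show at the transition state?

I need one yardstick for the forming bonds: by bond order is meant the Wiberg bond order in the IAO basis, at B3LYP-D3(BJ)/def2-SVP.

I take path 3. How far has each new bond come? C9-C6 has covered 24% of the way to its product bond order at the transition state of path 3, and C4-C7 has covered 35% of the way to its product bond order. The two forming bonds have made 29% of their change in bond order on average.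

Path 1 is next, with the other pair of bonds. C9-C7 has covered 27% of the way to its product bond order at the transition state of path 1, and C4-C6 has covered 32% of the way to its product bond order. The two forming bonds have made 29% of their change in bond order on average.

I turn to path 4, exo, with the pair from path 3. C9-C6 has covered 20% of the way to its product bond order at the transition state of path 4, and C4-C7 has covered 30% of the way to its product bond order. The two forming bonds have made 25% of their change in bond order on average.

Path 2 remains, exo, with the pair from path 1. C9-C7 has covered 23% of the way to its product bond order at the transition state of path 2, and C4-C6 has covered 31% of the way to its product bond order. The two forming bonds have made 27% of their change in bond order on average.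

Energies come now. Unless the sentence names something else, read every energy as electronic energy at ωB97M-V/def2-TZVP on geometries from B3LYP-D3(BJ)/def2-SVP in the gas phase and every barrier as measured from the separated molecules.

I begin with the geometry's own numbers. I note a barrier on path 3 of -2.3 kcal/mol in electronic energy above the separated molecules at B3LYP-D3(BJ)/def2-SVP in the gas phase. Next comes a barrier on path 1 of -1.6 kcal/mol in electronic energy above the separated molecules at B3LYP-D3(BJ)/def2-SVP in the gas phase. Then I write down a barrier on path 4 of -3.1 kcal/mol in electronic energy above the separated molecules at B3LYP-D3(BJ)/def2-SVP in the gas phase. The fourth entry is a barrier on path 2 of -3.2 kcal/mol in electronic energy above the separated molecules at B3LYP-D3(BJ)/def2-SVP in the gas phase.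

Now I line up all four paths. In rising order of the barrier in electronic energy above the separated molecules at ωB97M-V/def2-TZVP//B3LYP-D3(BJ)/def2-SVP in the gas phase: path 4, 0.0 kcal/mol, and path 2, 0.3 kcal/mol, about the same; path 3, 1.4 kcal/mol, and path 1, 1.5 kcal/mol, about the same. The series has a range of 1.5 kcal/mol between the lowest and the highest value of the barrier in electronic energy above the separated molecules at ωB97M-V/def2-TZVP//B3LYP-D3(BJ)/def2-SVP in the gas phase in the series.

I compare path 4 with each of the others in turn. The barrier in electronic energy above the separated molecules at ωB97M-V/def2-TZVP//B3LYP-D3(BJ)/def2-SVP in the gas phase of path 4 lies 1.4 kcal/mol below that of path 3. The barrier in electronic energy above the separated molecules at ωB97M-V/def2-TZVP//B3LYP-D3(BJ)/def2-SVP in the gas phase of path 4 lies 1.5 kcal/mol below that of path 1. For the exo pair, the barrier in electronic energy above the separated molecules at ωB97M-V/def2-TZVP//B3LYP-D3(BJ)/def2-SVP in the gas phase of path 4 and that of path 2 lie 0.3 kcal/mol apart, which counts as about the same. Path 4 and path 2 lie too close to name a winner.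

What sets the transition states apart? I ask how evenly the two new bonds grow. In rising order of the synchronicity at the transition state: path 4, 0.80, and path 3, 0.81, and path 2, 0.85, about the same; path 1, 0.92. On path 1, C4-C6 and C9-C7 are about equally far along at the transition state of path 1. And where do these saddle points stand along the way? The transition state is early in all four paths.

Now the reaction energies. In rising order of the reaction energy in electronic energy between the separate, relaxed molecules of the two sides at ωB97M-V/def2-TZVP//B3LYP-D3(BJ)/def2-SVP in the gas phase: path 1, -70.0 kcal/mol, and path 3, -70.0 kcal/mol, about the same; path 2, -68.9 kcal/mol, and path 4, -68.7 kcal/mol, about the same.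

Does the reaction energy go along with the barrier here?

Among the four paths, in every pair that differs in both, the lower barrier in electronic energy above the separated molecules at ωB97M-V/def2-TZVP//B3LYP-D3(BJ)/def2-SVP in the gas phase goes with the higher reaction energy between the separate, relaxed molecules of the two sides.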